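What strikes the eye on seeing `CC[C:9](=O)[O:7]/[CH:1]=[N:4]/c1ccc(C)cc1>>CC[C:9](=O)[N:4](c1ccc(C)cc1)[CH:1]=[O:7]` is an acyl group, the carbonyl carbon C9 with its ethyl chain, bound to O7, while C1 links O7 to the imine nitrogen N4. As drawn, from left to right, this step is a Mumm rearrangement. On the left, C1 carries one hydrogen, a single bond to O7 and a double bond to N4, and N4 bears the para-methylphenyl ring. On the right, N4 carries that ring, the acyl group and C1, and C1 now forms a formyl group with O7. N4-C9 forms and O7-C9 breaks. C1-O7 rises to a double bond and C1-N4 drops to a single bond.

The forecaster reasoned that the lone pair of N4 would add to C9 and that O7-C9 would cleave in the same motion. The forecaster judged that the aryl ring on N4 would lower the nucleophilicity of that nitrogen somewhat. The para methyl group should give only a slight part of that back. The ethyl group on C9 should neither activate nor hinder the carbonyl much. The forecaster argued that the main cost would lie in the cyclic arrangement of N4, C1, O7 and C9. N4 would have to approach C9 along a line badly aligned with the carbonyl pi system. The tetrahedral character at C9 would develop with O7-C9 still partly intact. The forecaster assumed that no proton relay would be at hand to ease the transfer. At the transition state C9 should be pyramidalized, and both partial bonds should be long. The forecaster pictured a nearly symmetric ring around C9. The forecaster reasoned that bond formation and bond cleavage would be roughly balanced, so the transition state should sit centrally between reactant and product.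

For the energies of this step, energies are given in electronic energy at PBE0-D3(BJ)/def2-TZVP//B3LYP-D3(BJ)/def2-SVP in the gas phase and a barrier is counted from the minimum at the reactant end of the path, unless something else is named. The overall step comes to a reaction energy of -15.3 kcal/mol between the minima at the two ends of the path, in electronic energy at PBE0-D3(BJ)/def2-TZVP//B3LYP-D3(BJ)/def2-SVP in the gas phase. The calculation gives a barrier that comes to 17.2 kcal/mol above the minimum at the reactant end of the path, in electronic energy at PBE0-D3(BJ)/def2-TZVP//B3LYP-D3(BJ)/def2-SVP in the gas phase. The blind forecast of 27.0 kcal/mol for the barrier in electronic energy above the minimum at the reactant end of the path at PBE0-D3(BJ)/def2-TZVP//B3LYP-D3(BJ)/def2-SVP in the gas phase proved 9.8 kcal/mol too high.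

Next comes the geometry of the two bonds that carry the acyl group across. The bond to be broken starts from O7-C9 at 1.41 Å at the reactant end of the path. The optimised saddle point has O7-C9 at 1.83 Å at the transition state. The forecast of 1.75 Å for O7-C9 proved 0.08 Å too short, which counts as a hit. The new bond stands in the computed product as N4-C9 at 1.43 Å at the product end of the path. The saddle point itself holds N4-C9 at 1.93 Å at the transition state. The forecast of 1.85 Å for N4-C9 proved 0.08 Å too short, which counts as a hit.

The look of the transition state comes from the electronic structure, where the bond orders are of Wiberg's kind, in the IAO basis and the charges are IAO charges, at B3LYP-D3(BJ)/def2-SVP. Oxygen O7 carries -0.32 e on O7 at the reactant end of the path, and the saddle point puts -0.42 e on O7 at the transition state. Nitrogen N4 carries -0.32 e on N4 at the reactant end of the path, and the saddle point puts -0.28 e on N4 at the transition state. For the two bonds at C9, the computed structure has N4-C9 with a bond order of 0.39 and O7-C9 with a bond order of 0.43. For the two bonds at C1, it has C1-O7 with a bond order of 1.37 and C1-N4 with a bond order of 1.52. Measured against the two ends of the path, N4-C9 has made 37% of its change in bond order, and O7-C9 has made 54% of its change in bond order. The two forming and breaking bonds have made 46% of their change in bond order on average. The blind forecast that the transition state would be central holds: this is a central transition state.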